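Let us start at the board with what the drawing gives us. The trifluoromethyl member is `C[C:9]#[N+:7][CH2-:4].C[C:2](C)=[CH:1]C(F)(F)F>>C[C:9]1=[N:7][CH2:4][C:2](C)(C)[C@@H:1]1C(F)(F)F`, and the trifluoromethoxy member replaces its alkene with `C[C:2](C)=[CH:1]OC(F)(F)F`. The other partner is the same in both, `C[C:9]#[N+:7][CH2-:4]`. There C4 is the methylene end on N7, and C9 is the carbon on the other side of N7, carrying a methyl group. On the alkene, C2 carries two methyl groups, while C1 carries one hydrogen and the group we vary. We see two new bonds to draw: C9-C1 forms and C4-C2 forms, while C1-C2 drops to a single bond and N7-C9 drops from a triple to a double bond. The product holds a five-membered ring. The change therefore sits directly on an atom that gains a bond: the trifluoromethyl group reaches C1 through carbon, the trifluoromethoxy group through oxygen.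

What would a chemist make of that from the structures alone? The forecaster pictured the nitrile ylide as an electron-rich partner. It reasoned that the barrier should go with how well the alkene accepts electron density. The forecaster argued that the trifluoromethyl group would lower the alkene's empty orbital and would stabilise negative charge at C1. It reasoned that the oxygen of the trifluoromethoxy group would still donate somewhat into the alkene and would destabilise negative charge at C1. The forecaster thought that the pull through oxygen would be weaker. The forecaster concluded that the trifluoromethyl member would have the lower barrier, and that a definite gap would separate the two members.

Here the level is ωB97M-V/def2-TZVP//B3LYP-D3(BJ)/def2-SVP in the gas phase, energies are told in electronic energy and a barrier is measured from the separated molecules, save where something else is named. The blind forecast that the trifluoromethyl member would have the lower barrier holds: the barrier in electronic energy above the separated molecules at ωB97M-V/def2-TZVP//B3LYP-D3(BJ)/def2-SVP in the gas phase for the trifluoromethyl member, 4.9 kcal/mol, is lower than that for the trifluoromethoxy member, 9.6 kcal/mol. On the size of the gap, the blind forecast of 4.0 kcal/mol for the gap by which the trifluoromethyl member would lie below the other, both barriers taken in electronic energy above the separated molecules at ωB97M-V/def2-TZVP//B3LYP-D3(BJ)/def2-SVP in the gas phase, came out 0.7 kcal/mol too small, which counts as a hit. In the calculation, the barrier in electronic energy above the separated molecules at ωB97M-V/def2-TZVP//B3LYP-D3(BJ)/def2-SVP in the gas phase of the trifluoromethoxy member lies 4.7 kcal/mol above that of the trifluoromethyl member. Staying with the barriers, the barrier in electronic energy above the separated molecules at B3LYP-D3(BJ)/def2-SVP in the gas phase for the trifluoromethyl member, 0.8 kcal/mol, is lower than that for the trifluoromethoxy member, 6.6 kcal/mol.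

Now we put the two transition states next to each other on the board. Charges are IAO charges and bond orders are Wiberg bond orders in the IAO basis, at B3LYP-D3(BJ)/def2-SVP. The transition state is early in both members. We take the two new bonds in the trifluoromethyl member: C4-C2 and C9-C1 are about equally far along at the transition state of the trifluoromethyl member. Turning to the other member, C9-C1 and C4-C2 are about equally far along at the transition state of the trifluoromethoxy member. Across the pair, the two members are about the same in the share of its change in bond order that C9-C1 has made, the share of its change in bond order that C4-C2 has made, the charge on C9 and the charge on C4, all at the transition state. Next we look at where the step ends, at the product ring. The reaction energy in electronic energy between the separate, relaxed molecules of the two sides at ωB97M-V/def2-TZVP//B3LYP-D3(BJ)/def2-SVP in the gas phase for the trifluoromethyl member, -77.4 kcal/mol, and that for the trifluoromethoxy member, -76.8 kcal/mol, are about the same.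

That leaves the two alkene carbons. We begin with the atom that bears the group: the charge on C1 at the transition state of the trifluoromethyl member, -0.25 e, is more negative than that at the transition state of the trifluoromethoxy member, -0.01 e. At its neighbour, the charge on C2 at the transition state of the trifluoromethyl member, 0.03 e, is more positive than that at the transition state of the trifluoromethoxy member, -0.01 e. Which charge goes with the barrier in this pair?

In this pair the lower barrier in electronic energy above the separated molecules at ωB97M-V/def2-TZVP//B3LYP-D3(BJ)/def2-SVP in the gas phase goes with the more positive charge on C2 at the transition state.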